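A: What does this step cost, and how far apart do the reacting carbons stand at its transition state? `c1(c(c(OC[CH:1]=[CH2:4])[c:9]c(OC)c1OC)-c1cc(-c2ccccc2)nn1-c1ccccc1)OC>>C1[C@@H:1]([CH2:4])[c:9]2c(OC)c(OC)c(OC)c(-c3n(-c4ccccc4)nc(c3)-c3ccccc3)c2O1`

B: Read the drawing for me. Which bonds change?

A: In the reactant, C9 is the radical carbon of the benzene ring, and C1 and C4 make up the double bond of the allyl group. In the product, C1-C9 is a new bond and C4-C1 becomes single. C4 carries the radical there, as a methylene group attached to C1. No bond is drawn as breaking. The reaction is a five-membered ring closure by an aryl radical on an allyl group.

B: What stands next to the reacting atoms?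

A: One neighbour of C9 bears the allyl oxygen, and the other bears a methoxy group. The ring carries three methoxy groups in all, and a pyrazole with two phenyl groups stands next to the carbon bearing the allyl oxygen. C1 is linked to that oxygen through one methylene group.

B: Two questions, then. How far apart are C1 and C9 at the saddle point? And how long is C4-C1 there?

A: The transition state shows C1-C9 of length 2.30 Å at the saddle and a C4-C1 distance of 1.35 Å at the transition state.

B: And on either side of it?

A: On the reactant side the computation finds C4-C1 of length 1.32 Å at the path's reactant end; on the product side, a C4-C1 distance of 1.49 Å at the path's product end and a C1-C9 distance of 1.53 Å at the product end.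

B: Now the cost. How high is it?

A: For the energies, gas-phase free energy (298 K and 1 atm, low modes after Grimme) is meant, measured from the reactant-side minimum. The energies and coordinates rest on a neural network potential, OrbMol v2. The ring closure has a barrier of 4.1 kcal/mol. A single initial conformer underlies the barrier.

B: Where does the step finish?

A: The step comes out with a -30.5 kcal/mol reaction energy between the path's two minima. The potential approximates ωB97M-V with def2-TZVPD.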